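Student: Looking at `[nH]1c2ccc(Cl)cc2nc1C[N:9](Cc1cccc2c1nccc2)C.[CH2:7]([Br:8])C=C>>C=C[CH2:7][N@+:9](C)(Cc1nc2cc(Cl)ccc2[nH]1)Cc1cccc2cccnc12.[Br-:8]`, which bonds change, and how large is the barrier?

Tutor: Two bonds change: N9-C7 forms and C7-Br8 breaks. As drawn, the step is a substitution of halide by a tertiary amine. Now look at what sits on the reacting atoms. In the substrate, N9 carries three carbon groups: a methyl group, a methylene on the chlorobenzimidazole ring and a methylene on the quinoline ring. C7 is the methylene of the allyl bromide, bonded to a vinyl group and to Br8. In the product, N9 carries four carbon groups and a formal positive charge, and Br8 is a bromide anion.

That leaves some open questions. How long are N9-C7 and C7-Br8 at the transition state, and what angle do N9, C7 and Br8 make there? Begin with the allyl bromide, which has C7-Br8 measuring 1.96 Å at the reactant end of the path. The saddle point shows lengths of 2.00 Å for N9-C7 and 2.58 Å for C7-Br8 in the transition state, with N9-C7-Br8 at 163° at the transition state. For comparison, the product has N9-C7 measuring 1.53 Å at the product end of the path.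

For the next numbers, GFN2-xTB supplied both the charges and the Wiberg bond orders. What are the bond orders of the two changing bonds at the saddle point? The structure has an N9-C7 bond order of 0.35 at the saddle and a C7-Br8 bond order of 0.44.

Which partner gives electrons? The substrate has given up charge at the transition state, and the allyl bromide has taken up charge at the transition state.

Now for your question on the height. OrbMol v2 (a neural network potential) produced both energies and geometries. For the energy, counting starts at the separate molecules, with gas-phase electronic energy, if nothing else is said. The calculation puts the step at a barrier of 17.9 kcal/mol. The path started from a single starting conformer. The potential imitates ωB97M-V/def2-TZVPD.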